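Which bonds have to be made and broken in `COc1cccc([C:5]2=[CH:1][CH2:8][C:4](=O)[O:3][C@H:9]2C)c1>>COc1cccc(/[C:5]([CH:1]=[CH2:8])=[CH:9]/C)c1.O=[C:4]=[O:3]`? The step drawn here, read from left to right, is a retro-hetero-Diels-Alder loss of carbon dioxide from a 3,6-dihydro-2-pyranone to a diene. Two bonds break, C8-C4 and C9-O3. Does any new bond join atoms that start apart? None does.

What is the reactant? It is `COc1cccc([C:5]2=[CH:1][CH2:8][C:4](=O)[O:3][C@H:9]2C)c1`, a cyclic ester with a six-membered ring that runs C5, C1, C8, C4, O3, C9 and back to C5. C4 is the carbonyl carbon, bonded to O3 in the ring and to the carbonyl oxygen outside it. C8 is a methylene carbon between C4 and C1. C1 carries one hydrogen and is double-bonded to C5. C5 carries a phenyl ring with a methoxy group meta to C5. C9 is a stereocentre that joins O3 to C5 and holds one hydrogen and a methyl group.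

What comes out? You get two molecules, `[CH2:8]=[CH:1]/[C:5](=[CH:9]\C)c1cccc(OC)c1` and `O=[C:4]=[O:3]`. Carbon dioxide takes C4, O3 and the carbonyl oxygen, and O3-C4 rises to a double bond. In the diene, C8-C1 rises to a double bond, C5-C9 rises to a double bond, and C1-C5 drops to a single bond. The diene chain runs C8, C1, C5, C9, with an unsubstituted methylene terminus at C8 and the aryl group on the inner carbon C5.

A barrier is counted from the reactant at its lowest located minimum; the structures are the gas-phase ones throughout, and a solvent model is laid on them in single-point calculations; all barriers rest on electronic energies from B3LYP-D3(BJ)/def2-SVP. In the gas phase this step's barrier is 44.7 kcal/mol; in a conductor-like polarizable continuum model of acetonitrile it is 42.9 kcal/mol; the shift with the change of medium is -1.8 kcal/mol. Among the steps counted for the class, 493 in all, the median of the shifts is -2.4 kcal/mol, and -4.2 kcal/mol to -0.8 kcal/mol is the span of eight in ten; this step belongs to those counted and lies within that span. When a further step of the class is taken up, the class's rule gives that step's barrier in the conductor-like model of acetonitrile as the one in the gas phase less 2.4 kcal/mol; the margin that goes with the estimate is 1.8 kcal/mol, the farthest that the span runs from its median; the margin is on the shift alone, not on how true the continuum model is; the margin of this class is larger than half of its median shift (1.8 kcal/mol against 2.4 kcal/mol): in eight of ten counted steps the barrier shifts the same way, by -4.2 kcal/mol at one end and -0.8 kcal/mol at the other. With this step's own numbers the rule reads 44.7 kcal/mol less 2.4 kcal/mol, or 42.3 kcal/mol; the calculation in the conductor-like model of acetonitrile gives 42.9 kcal/mol, a distance of 0.6 kcal/mol, inside the margin; the barrier in the gas phase, left as it is, lies 1.8 kcal/mol from the value computed in the conductor-like model of acetonitrile.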